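Let us put the step on the board: `c1sc(NC(=O)N(c2[c:7]c(-c3cncnc3)cc(c2)C(F)(F)F)C[CH:1]=[CH2:9])nc1>>FC(F)(c1cc2N(C(=O)Nc3sccn3)C[CH:1][CH2:9][c:7]2c(-c2cncnc2)c1)F`. We begin with the neighbours of the reacting atoms. C7 is the ring carbon with the open valence, and it stands between the ring carbon that bears the nitrogen and the ring carbon that bears the pyrimidinyl group. The trifluoromethyl group stands para to C7. That nitrogen also carries the allyl group and the carbonyl group, and the carbonyl group leads on to a second nitrogen with a thiazolyl group. In the allyl group, C1 is the inner alkene carbon and C9 is the terminal methylene. In kind, the step is an attack of an aryl radical on an allyl group that closes a six-membered ring.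

Now the bookkeeping. C9-C7 forms, C9-C1 turns into a single bond, and nothing breaks as drawn. In the product the open valence sits on C1. We have two questions about the transition state. How close are C9 and C7 there? And how much has the alkene bond stretched? The forming bond comes out as C9-C7 at 2.34 Å in the transition state, and beside it we write C9-C1 at 1.34 Å at the saddle point. Our reference for the alkene bond is C9-C1 at 1.32 Å in the path's first minimum. Two lengths complete the board: C9-C7 at 1.51 Å at the path's end and C9-C1 at 1.49 Å at the product end.

Then we turn to the energies. Here, barriers start from the reactant-side minimum, in gas-phase free energy (298 K and 1 atm, Grimme's treatment of low modes). The geometries and energies were obtained with a neural network potential, OrbMol v2. How high is the climb to the transition state? The closure has a 3.6 kcal/mol barrier. And where does the step come out? The calculation returns a reaction energy that comes to -37.8 kcal/mol from start to end of the path. The path began from one initial conformer. The potential imitates ωB97M-V in def2-TZVPD.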